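The groups on and next to the reacting atoms can be read from the reaction as drawn: `C[CH-:5]/[NH+:7]=[C:9](/N)[C@:2]1(C)O[CH2:1]1>>C[CH:5]1[NH:7][C:9](N)=[C:2](C)O[CH2:1]1`. A carbon-carbon bond forms, a carbon-carbon bond breaks, a carbon-carbon single bond becomes a double bond and a carbon-nitrogen double bond becomes a single bond: this pattern the step shares with the other members of its class, steps that start from one molecule, all from a public data set, all recomputed alike. Membership goes by the changing bonds and by which of them share an atom, not by what else the molecule bears; the largest member has 9 non-hydrogen atoms.

What sits at the open end of the reactant? C5 bears a methyl group, one hydrogen and the formal negative charge. Its neighbour N7 bears one hydrogen and the formal positive charge, and N7 is drawn with a double bond to C9. C9 carries an amino group and is bonded to C2.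

What sits at the other end? C2 bears a methyl group and belongs to a three-membered ring with one oxygen and the methylene carbon C1.

Which bonds change, and between which atoms? C5-C1 forms, joining the two ends of the molecule. C1-C2 breaks, which opens the three-membered ring at its carbon-carbon edge. C9-C2 rises to a double bond.

What is new in the product? It has a six-membered ring holding one nitrogen and one oxygen, and it carries no formal charges. N7 bears its hydrogen and two single bonds to carbon. C5 now bears C1 beside its methyl group and hydrogen. C1, a methylene carbon, links C5 to the oxygen. C2 bears the methyl group and the oxygen, and C9 the amino group, at the two ends of the ring's double bond.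

Both barriers are electronic energies in the gas phase, counted from the minimum at the reactant end of the path, on geometries from B3LYP-D3(BJ)/def2-SVP. This step's barrier is 33.2 kcal/mol at B3LYP-D3(BJ)/def2-SVP and 32.8 kcal/mol at ωB97M-V/def2-TZVP: it moves by -0.4 kcal/mol. The class's own record, 38 steps computed alike: a median move of +0.7 kcal/mol, eight of ten from -3.6 kcal/mol to +3.0 kcal/mol: this step lies inside that span. The class moves by +0.7 kcal/mol in the median, by less than its allowance; on a single step the median may help or not; for a next step computed alike expect the barrier at ωB97M-V/def2-TZVP within 4.3 kcal/mol of its barrier at B3LYP-D3(BJ)/def2-SVP plus the class's median: in the class itself that held for eight of ten or more of the steps. On this step itself the barrier at B3LYP-D3(BJ)/def2-SVP lies 0.4 kcal/mol from the one at ωB97M-V/def2-TZVP; the median added brings it to 33.9 kcal/mol, 1.1 kcal/mol away: within the allowance; for this one step adding the median widens the miss. This step is one of the 38 steps counted.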